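`[CH:1]#[N+:5][O-:2].C[C:4](C(F)(F)F)=[O:6]`

C1-O6 and O2-C4 are the two bonds to be made in `[CH:1]#[N+:5][O-:2].C[C:4](C(F)(F)F)=[O:6]>>C[C@@:4]1(C(F)(F)F)[O:2][N:5]=[CH:1][O:6]1`. As drawn, from left to right, this step is a 1,3-dipolar cycloaddition of a nitrile oxide to a carbonyl group.

What are the two molecules on the left? In the nitrile oxide `[CH:1]#[N+:5][O-:2]`, C1 carries one hydrogen and a triple bond to N5. N5 bears a formal plus charge, and O2, bound to N5, bears a formal minus charge. The ketone `C[C:4](=[O:6])C(F)(F)F` has C4 as its carbonyl carbon, with a double bond to O6, a methyl group and a trifluoromethyl group.

Which atoms meet? The carbon end of the nitrile oxide, C1, gains O6 as a partner in the new bond C1-O6. Its oxygen end, O2, gains C4 in the new bond O2-C4.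

What becomes of the multiple bonds? O6-C4 drops to a single bond. C1-N5, a triple bond on the left, is a double bond on the right. No atom leaves either molecule, and no drawn bond is lost outright.

What stands on the right? One molecule, `C[C@:4]1(C(F)(F)F)[O:6][CH:1]=[N:5][O:2]1`, with a five-membered ring that runs C4, O2, N5, C1, O6 and carries no formal charges. C4 holds both ring oxygens, the methyl group and the trifluoromethyl group, and it is a stereocentre, drawn as one of two mirror forms.

Only the level of the energy changes: the geometries are those of B3LYP-D3(BJ)/def2-SVP; by reaction energy is meant the difference between the separate, relaxed molecules of the two sides; the comparison is of electronic energies in the gas phase. This step's reaction energy reads -34.8 kcal/mol at B3LYP-D3(BJ)/def2-SVP and -41.4 kcal/mol at ωB97M-V/def2-TZVP: a shift of -6.6 kcal/mol. In this class, with 73 steps counted, shifts run from -9.0 kcal/mol to -6.8 kcal/mol in eight cases of ten, with a median of -7.9 kcal/mol; this step is among those counted and lies over that span. For a further step in this class, its reaction energy at B3LYP-D3(BJ)/def2-SVP less 7.9 kcal/mol stands for the one at ωB97M-V/def2-TZVP, usually to within 1.1 kcal/mol (how far the span above reaches from its median); such a margin covers the move from one level to the other and says nothing of the error left at the second. For this step the rule yields -34.8 kcal/mol less 7.9 kcal/mol, that is -42.7 kcal/mol, against -41.4 kcal/mol at ωB97M-V/def2-TZVP; 1.3 kcal/mol apart, outside the margin.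

How often such an estimate holds was counted on some computed cases of the class; for further cases it may hold less often.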